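What sits on and next to the reacting atoms can be read from the reaction as drawn, `CN(C)C(=O)[CH:1]=[N+:2]=[N-:4].COC[C:3]#[N:7]>>COC[C:3]1=[N:7][N:4]=[N:2][C@@H:1]1C(=O)N(C)C`. As drawn, from left to right, this step is a 1,3-dipolar cycloaddition of a diazo compound to a nitrile. The diazo compound is a diazoacetamide. Its C1 bears one hydrogen and the carbonyl carbon of the dimethylamide group, whose nitrogen carries two methyl groups. C1 is double-bonded to N2, which has a formal positive charge, and N2 is double-bonded to the terminal N4, which has a formal negative charge. The nitrile is methoxyacetonitrile. Its C3 bears the methoxymethyl group, so a methylene carbon stands between C3 and the ether oxygen. C3 is triple-bonded to N7, which bears no substituent. Two bonds form between the molecules. C1-C3 forms between the substituted carbon of the diazo compound and the nitrile carbon. N4-N7 forms between the terminal nitrogen of the diazo group and the nitrile nitrogen. C1-N2 drops to a single bond. C3-N7 drops to a double bond. N2-N4 is drawn as a double bond on both sides of the arrow. What is new in the product is a ring of five atoms, with no formal charge as drawn, in which C1 is a stereocentre bearing its hydrogen and the dimethylamide group, and C3 keeps the methoxymethyl group. Gas phase, electronic energies, barriers from the separated molecules; the geometries come from B3LYP-D3(BJ)/def2-SVP. The barrier of this step: 26.0 kcal/mol at B3LYP/def2-SVP; 18.5 kcal/mol at B3LYP-D3(BJ)/def2-SVP; the move, -7.5 kcal/mol. For that change the class's median is -6.7 kcal/mol over 51 steps computed alike; eight of ten lie between -8.7 kcal/mol and -5.2 kcal/mol; this step lies inside that span. Add the class's median to a barrier at B3LYP/def2-SVP: in eight of ten or more of these steps the sum lay within 2.0 kcal/mol of the barrier at B3LYP-D3(BJ)/def2-SVP; on a next step of the class allow for as much. This step's own sum, 19.3 kcal/mol, misses its barrier at B3LYP-D3(BJ)/def2-SVP by 0.8 kcal/mol: within the allowance; without the median added the miss is 7.5 kcal/mol; this step is one of the 51 steps counted.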